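`CS[c:9]1o[cH:7][cH:5][cH:1]1.FC(F)[CH:2]=[O:3]>>CS[C@@:9]12O[C@@H:7]([CH:5]=[CH:1]1)[C@@H:2](C(F)F)[O:3]2`

`CS[c:9]1o[cH:7][cH:5][cH:1]1.C1COC([CH:2]=[O:3])O1>>CS[C@@:9]12O[C@@H:7]([CH:5]=[CH:1]1)[C@@H:2](C1OCCO1)[O:3]2`

Taken from left to right as drawn, each of the two reactions is a hetero-Diels-Alder reaction of a diene with a heterodienophile.

Both the difluoromethyl member and the 1,3-dioxolan-2-yl member start from one and the same left-hand partner, a furan with a methylsulfanyl group on C9; its ring runs from C9 through C1 and C5 to C7 and closes through the ring oxygen. The second partner on the left-hand side of each reaction is an aldehyde, whose carbon C2 carries the doubly bonded oxygen O3. The right-hand side of each reaction is one bridged molecule. It has two bonds that the left-hand side lacks: C7-C2 and C9-O3 are new bonds, and they close a six-membered ring of C9, C1, C5, C7, C2 and O3, which the furan oxygen bridges between C9 and C7. In that molecule C2-O3 drops to a single bond, C7-C5 drops to a single bond and C1-C9 drops to a single bond, whereas C5-C1 rises to a double bond. The one group that is changed is the substituent on C2: difluoromethyl in the difluoromethyl member, 1,3-dioxolan-2-yl in the 1,3-dioxolan-2-yl member. On the left-hand side it stands directly on the aldehyde carbon C2, an atom whose bonds change; on the right-hand side it stands on C2 again, which now carries the new bond to C7 and the single bond to O3.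

At neither level is a structure relaxed again: reactants and products stand as optimised at B3LYP-D3(BJ)/def2-SVP; for both members the reaction energy is taken between the separate, relaxed molecules of the two sides, right-hand side less left-hand side; which member has the lower, that is the more negative, reaction energy is said only for differences above 1.0 kcal/mol; what is compared throughout is the electronic reaction energy in the gas phase.

The difluoromethyl member has a reaction energy of -1.5 kcal/mol at B3LYP-D3(BJ)/def2-SVP, the 1,3-dioxolan-2-yl member one of -0.2 kcal/mol; the difference comes to 1.3 kcal/mol, and the lower value belongs to the difluoromethyl member.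

At ωB97M-V/def2-TZVP the reaction energy of the difluoromethyl member is -5.3 kcal/mol and that of the 1,3-dioxolan-2-yl member -3.4 kcal/mol: the difluoromethyl member is lower in reaction energy by 1.9 kcal/mol.

Run the 1,3-dioxolan-2-yl member's reaction forwards and the difluoromethyl member's backwards, on paper: the energy of that exchange is the 1,3-dioxolan-2-yl member's reaction energy less the difluoromethyl member's.

Putting ωB97M-V/def2-TZVP in place of B3LYP-D3(BJ)/def2-SVP shifts the difluoromethyl member's reaction energy by -3.8 kcal/mol and the 1,3-dioxolan-2-yl member's by -3.2 kcal/mol; that takes the difference from +1.3 kcal/mol to +1.9 kcal/mol: a change of 0.6 kcal/mol.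

For 1,499 counted pairs from 1,358 reactions of the class, the median shift of a reaction energy is 1.3 kcal/mol in size, the median change of a difference 0.5 kcal/mol; eight in ten differences change by 1.3 kcal/mol or less; ranking is possible at B3LYP-D3(BJ)/def2-SVP for 1,075 pairs: at ωB97M-V/def2-TZVP the ranking comes out the same in 960, opposite in 2, too close to call in 113; this pair was itself counted for the class.

In the case of one more pair from this class, estimate the difference at ωB97M-V/def2-TZVP by the one at B3LYP-D3(BJ)/def2-SVP; eight times out of ten the two lie within 1.3 kcal/mol; the ranking is kept in 960 of 1,075 ranked pairs; one reaction energy alone shifts by 1.3 kcal/mol in the median, at least double the 0.5 kcal/mol of a difference; agreement between the two settings is counted; the accuracy of either level is a separate matter.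

Held against that rule, this pair's difference changes by 0.6 kcal/mol, within the rule's 1.3 kcal/mol; the difluoromethyl member stays the lower member, at B3LYP-D3(BJ)/def2-SVP and at ωB97M-V/def2-TZVP.

How often such an estimate holds was counted on some computed cases of the class; for further cases it may hold less often.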